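`[CH:9]#[N+:6][CH2-:5].NC(=O)[CH:1]=[CH2:2]`

Notes to self on one swap. The group on C9 is hydrogen in `[CH:9]#[N+:6][CH2-:5]` and phenyl in `[CH2-:5][N+:6]#[C:9]c1ccccc1`; the other molecule, `C=CC(N)=O`, stays the same in both reactions. C9 is a reacting atom: the swap sits right on a carbon that takes on a new bond. Reading the labels in `c1ccc([C:9]#[N+:6][CH2-:5])cc1.NC(=O)[CH:1]=[CH2:2]>>NC(=O)[C@@H:1]1[CH2:5][N:6]=[C:9](c2ccccc2)[CH2:2]1`: C9-C2 forms, C5-C1 forms, C9-N6 drops to a double bond, and C2-C1 drops to a single bond. The hydrogen member carries the same labels on the same reacting atoms. Each reaction joins the two molecules at two places, closing a ring that holds C1, C2, C9, N6 and C5.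

What does a phenyl group on C9 do to the barrier? Does the change show up only in the bond at C9, or also in C5-C1 at the other end? What happens to the charge on C9? And where does each reaction end?

The convention for the energies: unless something else is named, an energy here is an electronic energy at ωB97M-V/def2-TZVP on geometries from B3LYP-D3(BJ)/def2-SVP in the gas phase, and a barrier is counted from the separated molecules. In the calculation, going from the hydrogen member to the phenyl member lowers the barrier in electronic energy above the separated molecules at ωB97M-V/def2-TZVP//B3LYP-D3(BJ)/def2-SVP in the gas phase by 1.4 kcal/mol, from 0.8 kcal/mol to -0.6 kcal/mol.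

Now the two transition states, side by side. The charges are IAO charges and the bond orders are of Wiberg's kind, in the IAO basis, at B3LYP-D3(BJ)/def2-SVP. As computed, the transition state is early in both members.

The group stands on C9. The bond to look at next is C9-C2, the one joining C9 to the methylene end C2 of the other molecule. How long is it in each member? C9-C2 at the transition state of the hydrogen member, 2.31 Å, is shorter than that bond at the transition state of the phenyl member, 2.36 Å. Then C5-C1, joining the methylene carbon C5 to C1, the carbon that carries the amide group. How long is that one? C5-C1 at the transition state of the hydrogen member, 2.67 Å, is shorter than that bond at the transition state of the phenyl member, 2.74 Å. Member by member, C5-C1 at the transition state of the hydrogen member, 2.67 Å, is longer than C9-C2, 2.31 Å, and C9-C2 at the transition state of the phenyl member, 2.36 Å, is shorter than C5-C1, 2.74 Å.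

The charge on C9 comes next, the atom that carries the swapped group. The charge on C9 at the transition state of the phenyl member, 0.04 e, is more positive than that at the transition state of the hydrogen member, -0.09 e. For the other three reacting carbons, the two members are about the same in the charge on C5, the charge on C2 and the charge on C1, all at the transition state.

The products are `NC(=O)[C@@H]1CC=NC1` and `NC(=O)[C@@H]1CN=C(c2ccccc2)C1`, each with a five-membered ring. At the end of the step, in the calculation, the reaction energy in electronic energy between the separate, relaxed molecules of the two sides at ωB97M-V/def2-TZVP//B3LYP-D3(BJ)/def2-SVP in the gas phase for the phenyl member, -78.7 kcal/mol, is lower than that for the hydrogen member, -76.7 kcal/mol.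

One more pair of barriers comes in here: the barrier in electronic energy above the separated molecules at B3LYP-D3(BJ)/def2-SVP in the gas phase for the phenyl member, -3.4 kcal/mol, is lower than that for the hydrogen member, -1.4 kcal/mol.

And the bond lengths at the transition state, do they go along with the barrier here?

In this pair the lower barrier in electronic energy above the separated molecules at ωB97M-V/def2-TZVP//B3LYP-D3(BJ)/def2-SVP in the gas phase goes with the longer C5-C1 distance at the transition state.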